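The forecaster could see the drawn structures, the list of bonds that change, and the method to be used; it could see no energy, no distance and no bond order. The starting material is `[H]/N=[C:4](/C)[CH2:3][NH:5][NH2:7]`, an imine whose carbon C4 carries a methyl group and the methylene C3, which in turn is tied to a hydrazine unit, N5 and then N7. In the step, written out as `[H]/N=[C:4](/C)[CH2:3][NH:5][NH2:7]>>[H]/[N:7]=[NH+:5]/[CH2-:3].[H]/N=[CH:4]/C`, C3-C4 breaks, N7-H7 breaks and C4-H7 forms. The hydrogen leaves the end nitrogen and lands on the imine carbon, and the molecule falls into two fragments: `[H]/N=[CH:4]/C` and `[H]/[N:7]=[NH+:5]/[CH2-:3]`. The second fragment is drawn with a positive charge on N5 and a negative charge on C3. The five atoms H7, N7, N5, C3 and C4 make up the ring through which all of this has to pass.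

From these drawings the forecaster reasoned that the charged fragment would be a poor thing to make, since its carbanion carbon bears only hydrogens. It thought that the imine fragment would get almost nothing in return for swapping an alkyl group for a hydrogen. The forecaster concluded that the products should lie high above the starting material, and that the transition state should therefore come late and the climb should be steep. It argued that a ring of five atoms would be a cramped way to pass a hydrogen across, which should add to the cost. It thought that the nitrogen lone pairs would help somewhat, but it expected that help to fall short of making the step easy. For the geometry the forecaster pictured the hydrogen past the midpoint of its journey, so that its new bond to C4 should be the tighter of the two contacts and its old bond to N7 the more stretched.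

Now to the calculation, geometry before energy. At the saddle point it gives C4-H7 at 1.33 Å and C3-C4 at 2.14 Å and N7-H7 at 1.39 Å at the transition state. For reference, the starting geometry has C3-C4 at 1.53 Å at the reactant end of the path and N7-H7 at 1.02 Å. The vibration that carries the molecule over the top is a single imaginary frequency of 1268i cm-1. In that motion C4-H7 makes up 50% of the stretching of the three forming and breaking bonds in the imaginary mode, and N7-H7 makes up 48% of the stretching of the three forming and breaking bonds in the imaginary mode.

To say how far each bond has gone a yardstick is needed: by bond order is meant the Wiberg bond order in the IAO basis, by charge the IAO charge, at B3LYP-D3(BJ)/def2-SVP. On that yardstick the three forming and breaking bonds have made 57% of their change in bond order on average at the transition state. Looking at the path as a whole, along the path the bonds change in one stage.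

For the energies, energies are given in electronic energy at ωB97M-V/def2-TZVP//B3LYP-D3(BJ)/def2-SVP in the gas phase, unless something else is named, and a barrier is counted from the minimum at the reactant end of the path. The calculation gives a barrier of 70.2 kcal/mol in electronic energy above the minimum at the reactant end of the path at ωB97M-V/def2-TZVP//B3LYP-D3(BJ)/def2-SVP in the gas phase. The two fragments come out at a reaction energy of 37.4 kcal/mol in electronic energy between the minima at the two ends of the path at ωB97M-V/def2-TZVP//B3LYP-D3(BJ)/def2-SVP in the gas phase.

That leaves the items one by one. On the height of the climb: the blind forecast of 52.0 kcal/mol for the barrier in electronic energy above the minimum at the reactant end of the path at ωB97M-V/def2-TZVP//B3LYP-D3(BJ)/def2-SVP in the gas phase came out 18.2 kcal/mol too low. On where the saddle point stands along the path: the blind forecast that the transition state would be late does not hold: this is a central transition state. On the new bond to carbon: the blind forecast of 1.30 Å for C4-H7 at the transition state came out 0.03 Å too short, which counts as a hit. On the old bond to nitrogen: the forecast of 1.35 Å for N7-H7 came out 0.04 Å too short, which counts as a hit.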